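`CC[C:4]([N-:10][N+:5]#[C:1]C)=[C:8](C)[CH3:2]`

H2-C1 has to form and H2-C2 has to break in `CC[C:4]([N-:10][N+:5]#[C:1]C)=[C:8](C)[CH3:2]>>CC/[C:4](=[N:10]/[N:5]=[CH:1]/C)[C:8](C)=[CH2:2]`. H2 starts on C2, the carbon of one of the two methyl groups on C8, and ends on C1, which also carries a methyl group. C8 is double-bonded to C4, C4 bears an ethyl group and N10, N10 is joined to N5, and N5 is triply bonded to C1. The formal charges of the left-hand structure stand on this chain, minus on N10 and plus on N5. Counted along C2, C8, C4, N10, N5 and C1, the chain has six atoms, and the hydrogen moves from one terminus to the other. The right-hand structure carries no formal charges. There C2-C8 rises to a double bond, C8-C4 drops to a single bond and C4-N10 rises to a double bond. N5-C1 is drawn triple on the left and double on the right, and C1 now bears the former H2 beside its methyl group. C2 becomes a methylene end on C8, and the remaining methyl group stays on C8. The heavy-atom skeleton is the same on both sides, N10 stays joined to N5, the ethyl group stays on C4, and H2 is the one atom that changes its neighbours.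

The step drawn here, read from left to right, is a [1,6] shift of hydrogen from a methyl group, cis to the dipole on the far carbon of the vinyl group, to the nitrile carbon of an N-vinyl nitrile imine, giving an azine. This shift is one of two rival steps of this nitrile imine, and this calculation does not show it to beat the other, ring closure to a 4H-pyrazole.

Unless something else is named, an energy here is an electronic energy at B3LYP-D3(BJ)/def2-SVP in the gas phase and a barrier is counted from the minimum at the reactant end of the path. Bond orders are Wiberg bond orders in the IAO basis and charges are IAO charges. The atoms to watch along the path are H2, C1 and C2. 1% of the way along the stretch of the path in which the bonds change, the electronic energy at B3LYP-D3(BJ)/def2-SVP in the gas phase lies 8.8 kcal/mol above the minimum at the reactant end of the path; H2-C1 measures 2.00 Å (bond order 0.05), H2-C2 measures 1.11 Å (0.90).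

Where does the transition state lie? The transition state comes at 50% of the stretch of the path in which the bonds change. How far have H2-C1 and H2-C2 changed at that point? At the transition state the two forming and breaking bonds stand, on average, at 46% of their change in bond order; under 40% counts as early and over 60% as late, so it is central; the per cent of the stretch measures something else, the place on the way. How high does the transition state stand? The climb to it comes out as a 19.6 kcal/mol barrier in electronic energy above the minimum at the reactant end of the path at B3LYP-D3(BJ)/def2-SVP in the gas phase. Beside it stands a 22.6 kcal/mol barrier in electronic energy above the minimum at the reactant end of the path at ωB97M-V/def2-TZVP//B3LYP-D3(BJ)/def2-SVP in the gas phase. The path runs in one stage.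

The bonds to look at next are again H2-C1 and H2-C2. 77% of the way along the stretch of the path in which the bonds change, the electronic energy at B3LYP-D3(BJ)/def2-SVP in the gas phase lies 8.7 kcal/mol above the minimum at the reactant end of the path; H2-C1 measures 1.11 Å (bond order 0.82), H2-C2 measures 1.80 Å (0.09). The path goes on beyond the point at 77% of that stretch: the energy there is still 30.4 kcal/mol above the minimum at the product end of the path. The calculation gives a -21.7 kcal/mol reaction energy in electronic energy between the minima at the two ends of the path at B3LYP-D3(BJ)/def2-SVP in the gas phase.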